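`C[C:4]#[N+:8][CH-:2]/[CH:3]=[C:7](/c1ccccc1Cl)[CH3:10]`

A: The bonds to make and break are H10-C4, which forms, and H10-C10, which breaks, in this step: `C[C:4]#[N+:8][CH-:2]/[CH:3]=[C:7](/c1ccccc1Cl)[CH3:10]>>C/[CH:4]=[N:8]/[CH:2]=[CH:3]\[C:7](c1ccccc1Cl)=[CH2:10]`.

B: Place those two carbons in the reactant for me.

A: C10 is a methyl carbon on C7, and C7 also carries the chlorophenyl ring. C4 is the nitrile carbon, joined to N8 and to the other methyl group.

B: Now what lies between them.

A: A chain of six atoms, counting both ends: C10, C7, C3, C2, N8, C4. H10 has to travel from one end of that chain to the other.

B: And the bonds along the chain, as drawn.

A: C10-C7 rises to a double bond, C3-C2 rises to a double bond, and C7-C3 drops to a single bond. The triple bond between the nitrile carbon and nitrogen is drawn as a double bond in the product, and the chlorophenyl ring stays as it is.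

B: Name the step.

A: The step drawn here, read from left to right, is a [1,6] shift of hydrogen from a methyl group, cis to the dipole on the far carbon of the vinyl group, to the nitrile carbon of a C-vinyl nitrile ylide, giving a 2-azatriene.

B: What do bond orders mean here, and on what terms are the energies quoted?

A: Charges are IAO charges and bond orders are Wiberg bond orders in the IAO basis. Unless the sentence names something else, read every energy as electronic energy at B3LYP-D3(BJ)/def2-SVP in the gas phase and every barrier as measured from the minimum at the reactant end of the path.

B: Then follow H10 from the reactant end.

A: Take H10 and its two carbons, C10 and C4. The point at 3% of the stretch of the path in which the bonds change has an electronic energy at B3LYP-D3(BJ)/def2-SVP in the gas phase of 3.5 kcal/mol above the minimum at the reactant end of the path, with 2.13 Å for H10-C4 (bond order 0.05), 1.11 Å for H10-C10 (0.90).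

B: Go on along the path, with the same atoms in view.

A: Keep to H10 between C4 and C10. The point at 51% of that stretch has an energy of 8.5 kcal/mol, with 1.61 Å for H10-C4 (bond order 0.21), 1.17 Å for H10-C10 (0.73). The path goes on beyond the point at 51% of that stretch: the energy there is still 24.8 kcal/mol above the minimum at the product end of the path. For the step, the calculation finds a -16.3 kcal/mol reaction energy at B3LYP-D3(BJ)/def2-SVP in the gas phase, in electronic energy, between the minima at the two ends of the path.

B: Where does the transition state lie?

A: The transition state is reached at 61% of the stretch of the path in which the bonds change.

B: How far have H10-C4 and H10-C10 changed there?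

A: At the transition state the two forming and breaking bonds stand, on average, at 44% of their change in bond order; under 40% counts as early and over 60% as late, so it is central; the per cent of the stretch measures something else, the place on the way.

B: How high is that transition state?

A: The climb to it is a 10.0 kcal/mol barrier at B3LYP-D3(BJ)/def2-SVP in the gas phase, in electronic energy, above the minimum at the reactant end of the path. Beside that stands a 12.5 kcal/mol barrier at ωB97M-V/def2-TZVP//B3LYP-D3(BJ)/def2-SVP in the gas phase, in electronic energy, above the minimum at the reactant end of the path. With the geometries unchanged, a better level, ωB97M-V/def2-TZVP, gives this step a reaction energy of -23.4 kcal/mol.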